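What sits on the reacting atoms? The reaction as drawn is `[CH3:7][OH:8].CC(C)OC[CH:5]=[O:2]>>[CH2:7]=[O:8].CC(C)OC[CH2:5][OH:2]`. In the alcohol `[CH3:7][OH:8]` the carbon C7 carries three hydrogens, H7 among them, and the oxygen O8, which bears the hydroxyl hydrogen H8. In the aldehyde `CC(C)OC[CH:5]=[O:2]` the carbon C5 carries one hydrogen, the doubly bonded oxygen O2 and a methylene group. That methylene group leads through an ether oxygen to an isopropyl group, so the isopropoxy group stands one carbon away from C5.

Where do the two named hydrogens end up? The right side of the arrow settles this. The product `[CH2:7]=[O:8]` carries neither H7 nor H8. In the product `CC(C)OC[CH2:5][OH:2]`, the former H7 stands on C5 and the former H8 stands on O2. A hydrogen on carbon passes to carbon, and a hydrogen on oxygen passes to oxygen.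

Which bonds change? Two bonds form: H7-C5 and H8-O2. Two bonds break: H7-C7 and O8-H8. C7-O8 rises to a double bond, and C5-O2 drops to a single bond. All six changes belong to the same step as drawn.

What becomes of each partner? The alcohol becomes an aldehyde, and the aldehyde becomes an alcohol. C7 ends as the carbon of formaldehyde, with two hydrogens and a double bond to O8. C5 ends with two hydrogens, the hydroxyl oxygen O2 and its methylene neighbour. The isopropoxy group and that methylene group look the same on both sides of the arrow, and their bonds stay out of the list of changes.

How high is the barrier of this exchange?

Energies are electronic, at B3LYP-D3(BJ)/def2-SVP; the barrier is counted from the complex of the two partners; each number in a solvent rests on single points at the gas-phase geometries and is set against the gas phase; 0.5 kcal/mol or less counts as about the same. The calculation finds a barrier of 30.7 kcal/mol in the gas phase for the transfer of H7 and H8.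

Acetonitrile lowers the barrier by 0.7 kcal/mol in the conductor-like model and lowers it by 1.4 kcal/mol in SMD. Toluene lowers the barrier by 0.3 kcal/mol in the conductor-like model and lowers it by 0.9 kcal/mol in SMD: the first counts as about the same as in the gas phase. In the conductor-like model the barrier comes out about the same in acetonitrile and in toluene: 0.4 kcal/mol apart.

By charge is meant the IAO charge. The named atoms are C5 and O2 of the aldehyde, C7 and O8 of the alcohol, and the hydrogens H8 and H7, and the bonds that change at them are H7-C5 and H8-O2, which form, H7-C7 and O8-H8, which break, C7-O8, which rises to a double bond, and C5-O2, which drops to a single bond. At the transition state the named atoms bear 0.28 e less charge, signs aside, than at the reactant end of the path. Take 100 steps computed alike whose named atoms bear over 0.10 e less charge, signs aside, at the transition state: acetonitrile in the conductor-like model lowers the barrier in 31 of them, leaves it about the same in 35 and raises it in 34; this step is among the 31 with the lower barrier; in SMD acetonitrile lowers this step's barrier.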